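A: The bonds to make and break stand in `C[C:2](=[CH2:7])[CH-:3][N+:9]#[C:6]c1ccc(C#N)cc1>>C[C:2]1=[CH:3][N:9]=[C:6](c2ccc(C#N)cc2)[CH2:7]1`. C6-C7 is the one new bond, and it closes the ring.

B: Now the bonds that break.

A: As drawn, none breaks. The other changes are changes of order. C2-C7 drops to a single bond, C3-C2 rises to a double bond, and C6-N9 drops to a double bond. C3-N9 is drawn single on both sides.

B: Walk me along the chain of the reactant, atom by atom.

A: It starts at the methylene end, C7, which is double-bonded to C2. C2 carries the methyl group and is joined to C3. C3 bears the formal negative charge and is joined to N9, which bears the formal positive charge. N9 is triple-bonded to C6, and C6 carries the para-cyanophenyl group. The open ends of this chain are C7 and C6.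

B: And the new ring in the product?

A: It has five members. Its atoms are C2, C3, N9, C6 and C7, and the drawn product carries no formal charges.

B: Check the hydrogens and the substituents.

A: C3 keeps its one hydrogen and C7 its two. The methyl group and the cyano group are drawn alike on both sides.

As drawn, from left to right, this step is a 1,5-electrocyclisation of a C-vinyl nitrile ylide.

B: Fix the terms for the numbers.

A: Unless something else is named, an energy here is an electronic energy at B3LYP-D3(BJ)/def2-SVP in the gas phase, and a barrier is counted from the minimum at the reactant end of the path. By bond order is meant the Wiberg bond order in the IAO basis, by charge the IAO charge. The path runs in one stage.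

B: Where does the transition state lie?

A: The transition state is reached at 30% of the stretch of the path in which the bonds change.

B: What do C6 and C7 show at that point?

A: The point at 30% of the stretch of the path in which the bonds change has an electronic energy at B3LYP-D3(BJ)/def2-SVP in the gas phase of 11.1 kcal/mol above the minimum at the reactant end of the path, with 2.46 Å for C6-C7 (bond order 0.30).

B: How far has the forming bond come there, judged by its order?

A: Early or late is judged here by the bond order: the forming bond has come 24% of its way at the transition state (early under 40%, late over 60%), which makes it early; the place on the way, in per cent of the stretch, is a second measure.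

B: How high is the barrier?

A: The calculation gives a barrier of 11.1 kcal/mol above the minimum at the reactant end of the path, in electronic energy at B3LYP-D3(BJ)/def2-SVP in the gas phase, and beside it stands a barrier of 9.2 kcal/mol above the minimum at the reactant end of the path, in electronic energy at ωB97M-V/def2-TZVP//B3LYP-D3(BJ)/def2-SVP in the gas phase.

B: Where on the stretch does C6-C7 reach the middle of its change?

A: C6-C7 reaches half of its change at 49% of the stretch of the path in which the bonds change.

B: Look again at C6 and C7, further along the path. What is the energy there, and what is their distance?

A: The point at 75% of the stretch of the path in which the bonds change has an electronic energy at B3LYP-D3(BJ)/def2-SVP in the gas phase of 9.0 kcal/mol below the minimum at the reactant end of the path, with 1.94 Å for C6-C7 (bond order 0.81). At 75% of that stretch the path is not yet at its end: the energy there lies 36.2 kcal/mol above the minimum at the product end of the path. The step has a -45.2 kcal/mol reaction energy between the minima at the two ends of the path, in electronic energy at B3LYP-D3(BJ)/def2-SVP in the gas phase. On the same geometries the more reliable ωB97M-V/def2-TZVP gives this step a reaction energy of -52.6 kcal/mol.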